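`FC(F)[CH2:6][OH:1].CC[N:9]=[C:8](C)C>>FC(F)[CH:6]=[O:1].CC[NH:9][CH:8](C)C`

`FC(F)[CH2:6][OH:1].CC(C)[N:9]=[C:8](C)C>>FC(F)[CH:6]=[O:1].CC(C)[NH:9][CH:8](C)C`

Read from left to right, both reactions drawn here are of one class: each is an uncatalysed transfer of two hydrogens from an alcohol to an imine.

Same in both: the alcohol and the carbon end of the imine. The alcohol is difluoroethanol: O1 carries H1, and C6 carries O1, H6, a second hydrogen and the difluoromethyl carbon. The imine has a double bond between C8 and N9, and C8 bears two methyl groups. The bond changes are the same in both, too. H6 moves from carbon to carbon: H6-C6 breaks and H6-C8 forms. H1 moves from oxygen to nitrogen: O1-H1 breaks and H1-N9 forms. C6-O1 rises to a double bond, and C8-N9 drops to a single bond. The one group that differs sits directly on N9, a reacting atom that gains a bond to the former H1. In the ethyl member N9 bears an ethyl group, attached through its methylene carbon. In the isopropyl member N9 bears an isopropyl group, attached through the carbon that holds two methyl groups. Products: the alcohol ends as difluoroacetaldehyde in both. The imine ends as ethyl isopropyl amine in the ethyl member and as diisopropylamine in the isopropyl member, each with the former H1 on N9 and the former H6 on C8.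

One set of geometries, from B3LYP-D3(BJ)/def2-SVP, serves both kinds of energy, and the harmonic frequencies come from there too; every barrier below is computed at B3LYP-D3(BJ)/def2-SVP in the gas phase; either member's barrier starts from the separated molecules; which barrier is the lower is said only for gaps over 1.0 kcal/mol; the free energies are for 298.15 K, each molecule taken as an ideal gas at 1 atm; two freely moving molecules have become one body at the saddle point, which trades translation and rotation for vibration, and the free energy counts this trade where the electronic energy does not.

In electronic energy, the ethyl member has a barrier of 13.3 kcal/mol and the isopropyl member one of 13.8 kcal/mol; with 0.5 kcal/mol between the two, the barriers are too close to call.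

The barriers in free energy are 26.0 kcal/mol for the ethyl member and 28.0 kcal/mol for the isopropyl member, a gap of 2.0 kcal/mol with the ethyl member as the lower.

The barriers move by +12.7 kcal/mol for the ethyl member and by +14.2 kcal/mol for the isopropyl member between electronic energy and free energy; taken as the isopropyl member's barrier less the ethyl member's, the gap is +0.5 kcal/mol in electronic energy and +2.0 kcal/mol in free energy, a move of 1.5 kcal/mol.

Over 192 counted pairs, made of 189 reactions of this class, the same change of the kind of energy moves a barrier by 10.4 kcal/mol in the median and a pair's gap by 0.4 kcal/mol, sizes without sign; eight of ten gaps move by 1.0 kcal/mol or less; 103 of the pairs have a gap that is called in electronic energy: in free energy the order is kept in 88 of these, turned round in none and too close to call in 15; this pair is one of those counted.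

When a further pair of the class is taken up, the gap in free energy is usually found within 1.0 kcal/mol of the gap in electronic energy; a single barrier is another matter: its median move, 10.4 kcal/mol, is at least twice the gap's, 0.4 kcal/mol; none of these numbers says how accurate the harmonic treatment is.

This pair's own move of the gap, 1.5 kcal/mol, lies beyond the 1.0 kcal/mol that covers eight cases of ten; and an order that cannot be called in electronic energy is called in free energy: the lower barrier is the ethyl member's.

How often such an estimate holds was counted on some computed cases of the class; for further cases it may hold less often.

Outside that comparison, on the same geometries, the more reliable ωB97M-V/def2-TZVP gives electronic barriers of 25.0 kcal/mol for the ethyl member and 25.0 kcal/mol for the isopropyl member.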